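In the amine borane `[BH3-:1][NH3+:5]`, B1 is bonded to N5 and carries H1 and two further hydrogens, while N5 carries H5 and two further hydrogens. Neither atom bears a carbon group. As drawn, B1 has a formal negative charge and N5 a formal positive charge. In the imine `Cc1ccc(/[CH:2]=[N:6]/C)cc1`, C2 and N6 are joined by a double bond. C2 carries one hydrogen and a benzene ring, and that ring bears a methyl group para to C2. N6 carries a methyl group and has no hydrogen. The imine has no formal charge on any atom. The reaction as drawn is `[BH3-:1][NH3+:5].Cc1ccc(/[CH:2]=[N:6]/C)cc1>>[BH2:1][NH2:5].Cc1ccc([CH2:2][NH:6]C)cc1`. As drawn, from left to right, this step is a transfer of two hydrogens from an amine borane to an imine.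

Setting the two sides against each other gives the list of changes. The amine borane gives up two hydrogens, one from boron and one from nitrogen, and the imine takes up two, one at carbon and one at nitrogen. The two hydrogens leave neighbouring atoms of one molecule and arrive on neighbouring atoms of the other. H1 starts on B1 and ends on C2: B1-H1 breaks, and H1-C2 forms. H5 starts on N5 and ends on N6: H5-N5 breaks, and H5-N6 forms. C2-N6 drops to a single bond. In the boron-nitrogen product `[BH2:1][NH2:5]`, B1 and N5 remain bonded to each other, each with two hydrogens, and both are drawn with no formal charge. In the amine `C[NH:6][CH2:2]c1ccc(C)cc1`, C2 carries two hydrogens, the former H1 among them, beside the benzene ring and N6. N6 there carries the former H5, the methyl group and C2. The reacting atoms are therefore B1, N5, C2 and N6, with H1 and H5 passing between them. The benzene ring and both methyl groups stand outside the list of changing bonds: the ring stays attached to C2, and the methyl group stays attached to N6.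

How far a bond has come means the share that it has made of its change in Wiberg bond order between the path's two ends; energies are electronic, at B3LYP-D3(BJ)/def2-SVP, in the gas phase, counted from the complex of the two partners. This step's barrier is 19.8 kcal/mol and its reaction energy -17.3 kcal/mol. The saddle point has H5-N6 at 1.25 Å (bond order 0.49), H1-C2 at 1.68 Å (bond order 0.24), H5-N5 at 1.34 Å (bond order 0.42) and B1-H1 at 1.33 Å (bond order 0.67). There the four forming and breaking bonds have come 39% of their way on the mean; in its class, 36 steps computed alike, the median is 38% and eight of ten lie between 36% and 41%: this step lies inside that span. Halved at the median of their reaction energies, -19.1 kcal/mol, these steps show a median of 38% at the saddle points of the more downhill half and of 38% in the other half: in this class the two halves do not part clearly; this step is of the less downhill half. Three classes, computed alike and ordered by their median reaction energies, each with that median and, behind it, the median of how far the bonds have come at its saddle points: 78 steps of the kind a Diels-Alder reaction with an alkyne as the dienophile: -54.9 kcal/mol, 29%; this step's own class, 36 steps: -19.1 kcal/mol, 38%; 284 steps of the kind a four-electron ring opening of a 1-azetine: -6.2 kcal/mol, 46%.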